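In `CC(=O)[N-:5][N+:9](C)=[CH2:3].c1csc([C:8]#[CH:2])c1>>CC(=O)[N:5]1[N:9](C)[CH2:3][CH:2]=[C:8]1c1cccs1` the bonds that have to be made are C3-C2 and N5-C8. As drawn, from left to right, this step is a 1,3-dipolar cycloaddition of an azomethine imine to an alkyne. The azomethine imine `[CH2:3]=[N+:9](C)[N-:5]C(C)=O` is a chain of three reacting atoms, N5, N9 and C3. N5 carries the formal negative charge and an acetyl group. N9 carries the formal positive charge and a methyl group, and it is double-bonded to C3, a methylene end with two hydrogens. The alkyne `[CH:2]#[C:8]c1cccs1` is terminal: C2 carries one hydrogen, while C8 carries a thiophene ring, joined through the ring carbon next to sulfur. Nothing is broken outright on the way to the product: C3-N9 drops to a single bond, and C2-C8, triple in the alkyne, is double on the product side. The product `CC(=O)[N:5]1[C:8](c2cccs2)=[CH:2][CH2:3][N:9]1C` is a neutral molecule with a five-membered ring of N5, N9, C3, C2 and C8, in which the two nitrogens are adjacent. In that ring, N5 is an amide nitrogen bearing the acetyl group, C3 is a methylene carbon between N9 and C2, and C8 is an alkene carbon bearing the thiophene ring.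
The two levels differ in how the energy is computed, not in the structures: the geometries are those of B3LYP-D3(BJ)/def2-SVP; reaction energies are differences between the separate, relaxed molecules of the two sides; the energies are electronic, in the gas phase. From B3LYP/def2-SVP to B3LYP-D3(BJ)/def2-SVP this step's reaction energy goes from -52.7 kcal/mol to -62.0 kcal/mol; that is a shift of -9.3 kcal/mol. Among the 137 steps counted for this class, the shift has a median of -7.9 kcal/mol, eight of ten from -9.4 kcal/mol to -6.8 kcal/mol; among those counted, this step lies inside that span. For a further step in this class, the reaction energy at B3LYP-D3(BJ)/def2-SVP is estimated as the one at B3LYP/def2-SVP less 7.9 kcal/mol, with a margin of 1.5 kcal/mol, that span's farthest reach from its median; it is the shift's spread that the margin measures: how near either level comes to the true value is another matter. This step by the rule: -52.7 kcal/mol less 7.9 kcal/mol comes to -60.6 kcal/mol; the value computed at B3LYP-D3(BJ)/def2-SVP is -62.0 kcal/mol, a gap of 1.4 kcal/mol, inside the margin.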